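Let us begin with what the forecaster could see, and what it could not. It had the two structures, the list of bonds that change, the level, the medium and the question. It had no energy, no length and no charge from the calculation. You are in the same seat now, so here is the step, with the reacting atoms labelled: `O=[C:2]1[CH:6]=[C:9](c2ccoc2)[C@@H:3]1F>>O=[C:2]=[CH:6]/[C:9](c1ccoc1)=[CH:3]\F`. The step drawn here, read from left to right, is an electrocyclic ring opening of a cyclobutenone to a vinylketene.

Read the left-hand side with me. What do you see? You see a four-membered ring made of C2, C6, C9 and C3. C2 carries the carbonyl oxygen, C3 carries the fluorine and one hydrogen, and C9 carries the furan ring. C6 and C9 share the ring double bond. Now read across to the right-hand side. C2-C3 breaks, so the ring is gone, and an open chain runs from the ketene carbon C2 through C6 and C9 to C3. C2-C6 rises to a double bond, C9-C3 rises to a double bond, and C6-C9 drops to a single bond. Notice what stays untouched: the furan ring and the carbon-fluorine bond appear on both sides.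

What would you make of this from the structures alone? The forecaster mistook the vinylketene, a highly reactive heterocumulene, for a stable one, and so reasoned that the opening should release energy. It reasoned that the transition state should therefore come early along the bond-breaking coordinate. It expected C2-C3 to be stretched only moderately beyond a normal single bond at that point. The forecaster judged that the fluorine on C3 would rotate outward, and that this rotation would ease the opening, but it mistook the direction: the drawn product has the fluorine cis to C6, so the fluorine rotates inward. The forecaster argued that the furyl group on C9 should stabilise the developing pi system. From these points it concluded that the barrier should lie somewhat below that of an unsubstituted cyclobutenone.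

So how high is the climb? First the terms: what follows is free energy (low modes after Grimme, 1 atm) at M06-2X/def2-TZVP on geometries from B3LYP-D3(BJ)/def2-SVP in the gas phase wherever nothing else is named, with each barrier counted from the reactant at its lowest located minimum. For this opening the calculation gives a barrier of 35.3 kcal/mol in free energy (low modes after Grimme, 1 atm) above the reactant at its lowest located minimum at M06-2X/def2-TZVP//B3LYP-D3(BJ)/def2-SVP in the gas phase. The blind forecast of 27.0 kcal/mol for the barrier in free energy (low modes after Grimme, 1 atm) above the reactant at its lowest located minimum at M06-2X/def2-TZVP//B3LYP-D3(BJ)/def2-SVP in the gas phase came out 8.3 kcal/mol too low.

What does the saddle point itself look like? The optimised structure has a single imaginary frequency of 623i cm-1. Now take the bond that breaks. You start from C2-C3 measuring 1.57 Å at the reactant end of the path, and the saddle point has C2-C3 measuring 2.12 Å at the transition state. On that distance, the forecast of 2.05 Å for C2-C3 came out 0.07 Å too short, which counts as a hit.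

What about the electrons at the two ends of that bond? You need one definition here: by bond order is meant the Wiberg bond order in the IAO basis, by charge the IAO charge, at B3LYP-D3(BJ)/def2-SVP. The carbonyl carbon carries 0.35 e on C2 at the reactant end of the path and 0.40 e on C2 at the transition state. The fluorine-bearing carbon carries 0.13 e on C3 at the reactant end of the path and 0.05 e on C3 at the transition state.

Does the path pause anywhere on its way across? Along the path the bonds change in one stage. So how far has each bond come at the saddle point? Take the breaking bond, with a bond order of 0.40 for C2-C3 at the transition state. Beside it the calculation has a bond order of 1.36 for C2-C6, a bond order of 1.27 for C9-C3 and a bond order of 1.32 for C6-C9. Put the breaking bond on a scale from reactant to product. C2-C3 has covered 58% of the way to its product bond order. The blind forecast that the transition state would be early does not hold: the saddle point is central.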